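Let me start with the drawing, and I want you to read it with me, group by group: `C=C/[CH:6]=[N+:4](/C)[O-:1].CO/[CH:5]=[CH:3]/C#N>>C=C[C@H:6]1[N:4](C)[O:1][C@H:5](OC)[C@H:3]1C#N`. Take the left-hand partner. C6 carries a vinyl group and one hydrogen, and it is double-bonded to N4. N4 carries a methyl group and the formal positive charge, and it is joined to O1, which carries the formal negative charge. Now the right-hand partner. You see a double bond between C3 and C5, with a methoxy group on C5 and a cyano group on C3. Each of these two carbons also carries one hydrogen.

Look across the arrow and you find a ring of five atoms: C6, N4, O1, C5 and C3. So two bonds form, C6-C3 and O1-C5. C6-N4 drops to a single bond, and C3-C5 drops to a single bond. The formal charges on N4 and O1 are gone from the drawing of the product. The vinyl, methyl, methoxy and cyano groups stay on the atoms that carried them, and C6, C5 and C3 are drawn as stereocentres.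

The step drawn here, read from left to right, is a 1,3-dipolar cycloaddition of a nitrone to an alkene. The transition state in this calculation is exo, with the cyano group as the reference, and its reacting atoms form a ring of five atoms.

Before we walk along the path, two conventions. The level is B3LYP-D3(BJ)/def2-SVP in the gas phase, the energies are given in electronic energy and a barrier is counted from the complex of the two partners, unless something else is named. For the bonds, the bond orders are of Wiberg's kind, in the IAO basis and the charges are IAO charges. The path runs in one stage.

Now walk along the path from the reactant end, and keep your eye on C6-C3 and O1-C5: at 51% of the stretch of the path in which the bonds change, the electronic energy at B3LYP-D3(BJ)/def2-SVP in the gas phase is 19.4 kcal/mol above the complex of the two partners, with C6-C3 at 2.34 Å (bond order 0.28), O1-C5 at 1.90 Å (0.44). Where does the transition state lie? 54% of the stretch of the path in which the bonds change lies before the transition state. How far have the two forming bonds come there? Early or late is judged here by the bond orders: on average the two forming bonds have come 44% of their way at the transition state (early under 40%, late over 60%), which makes it central; the place on the way, in per cent of the stretch, is a second measure. How high is the barrier? The calculation gives a 19.6 kcal/mol barrier at B3LYP-D3(BJ)/def2-SVP in the gas phase, in electronic energy, above the complex of the two partners. Right beside it stands a 20.6 kcal/mol barrier at ωB97M-V/def2-TZVP//B3LYP-D3(BJ)/def2-SVP in the gas phase, in electronic energy, above the complex of the two partners.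

Past the transition state, where do C6-C3 and O1-C5 stand? At 73% of the stretch of the path in which the bonds change, the electronic energy at B3LYP-D3(BJ)/def2-SVP in the gas phase is 13.6 kcal/mol above the complex of the two partners, with C6-C3 at 2.09 Å (bond order 0.56), O1-C5 at 1.61 Å (0.75). The point at 73% of that stretch is not the path's end: its energy stands 22.4 kcal/mol above the minimum at the product end of the path. In the calculation the step has a reaction energy of -8.8 kcal/mol at B3LYP-D3(BJ)/def2-SVP in the gas phase, in electronic energy, between the minima at the two ends of the path. With the geometries unchanged, a better level, ωB97M-V/def2-TZVP, gives this step a reaction energy of -18.9 kcal/mol.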